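`c1cncc(-c2cc[n:7][c:3]([N:9]=[N+:1]=[N-:6])c2)c1`

Look at the ring on the board: C3 carries the azide chain through N9, with N1 in the middle and N6 at the tip, and right next to C3 sits the ring nitrogen N7. A second pyridine ring hangs on the carbon opposite N7. Here is the step as we draw it: `c1cncc(-c2cc[n:7][c:3]([N:9]=[N+:1]=[N-:6])c2)c1>>c1cncc(-c2cc[n:7]3[n:6][n:1][n:9][c:3]3c2)c1`. As drawn, from left to right, this step is an azide-tetrazole ring closure. The right-hand side has a new five-membered ring fused to the pyridine. The new bond N7-N6 forms between the ring nitrogen and the azide tip.

What should this closure cost us? The forecaster pictured the lone pair on N7 attacking N6. It reasoned that the main cost lay in bending the azide and rotating it toward N7. The forecaster argued that the fused form should lie below the open azide, since it should gain a second aromatic ring. The forecaster thought the pyridyl group a mild acceptor that should make N7 less nucleophilic and trim that drive.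

Now we want numbers, and we agree on terms: energies are given in electronic energy at ωB97M-V/def2-TZVP//B3LYP-D3(BJ)/def2-SVP in the gas phase, unless something else is named, and a barrier is counted from the reactant at its lowest located minimum. The calculation finds a barrier in electronic energy above the reactant at its lowest located minimum at ωB97M-V/def2-TZVP//B3LYP-D3(BJ)/def2-SVP in the gas phase that comes to 20.2 kcal/mol. The blind forecast of 21.0 kcal/mol for the barrier in electronic energy above the reactant at its lowest located minimum at ωB97M-V/def2-TZVP//B3LYP-D3(BJ)/def2-SVP in the gas phase was 0.8 kcal/mol too high, which counts as a hit.

Let us walk through the kinds of energy, one line on the board for each. Zero-point energy comes next, and we write a barrier in electronic energy with zero-point energy above the reactant at its lowest located minimum at ωB97M-V/def2-TZVP//B3LYP-D3(BJ)/def2-SVP in the gas phase that comes to 19.6 kcal/mol. The enthalpy of activation is the difference in enthalpy between the saddle point and the reactant, with zero-point and thermal energy counted in. For this quantity we have a barrier in enthalpy above the reactant at its lowest located minimum at ωB97M-V/def2-TZVP//B3LYP-D3(BJ)/def2-SVP in the gas phase that comes to 19.0 kcal/mol. Free energy follows, and here we find a barrier in free energy (harmonic, 1 atm) above the reactant at its lowest located minimum at ωB97M-V/def2-TZVP//B3LYP-D3(BJ)/def2-SVP in the gas phase that comes to 20.5 kcal/mol. Treating the low modes separately, we arrive at a barrier in free energy (low modes after Grimme, 1 atm) above the reactant at its lowest located minimum at ωB97M-V/def2-TZVP//B3LYP-D3(BJ)/def2-SVP in the gas phase that comes to 20.3 kcal/mol. Now the standard state: the harmonic treatment comes with a barrier in free energy (harmonic, 1 M) above the reactant at its lowest located minimum at ωB97M-V/def2-TZVP//B3LYP-D3(BJ)/def2-SVP in the gas phase that comes to 20.5 kcal/mol. The Grimme treatment comes with a barrier in free energy (low modes after Grimme, 1 M) above the reactant at its lowest located minimum at ωB97M-V/def2-TZVP//B3LYP-D3(BJ)/def2-SVP in the gas phase that comes to 20.3 kcal/mol.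

Where does the count begin? The path has a minimum of its own at the reactant end, and from that point we write a barrier in electronic energy above the minimum at the reactant end of the path at ωB97M-V/def2-TZVP//B3LYP-D3(BJ)/def2-SVP in the gas phase that comes to 20.2 kcal/mol.

Where does the step lead? We have a reaction energy in electronic energy between the minima at the two ends of the path at B3LYP-D3(BJ)/def2-SVP in the gas phase that comes to 1.6 kcal/mol. We also have a reaction energy in electronic energy between the minima at the two ends of the path at ωB97M-V/def2-TZVP//B3LYP-D3(BJ)/def2-SVP in the gas phase that comes to -3.9 kcal/mol. We record a reaction energy in electronic energy between the separate, relaxed molecules of the two sides at ωB97M-V/def2-TZVP//B3LYP-D3(BJ)/def2-SVP in the gas phase that comes to -4.0 kcal/mol. The blind forecast of -4.0 kcal/mol for the reaction energy in electronic energy between the separate, relaxed molecules of the two sides at ωB97M-V/def2-TZVP//B3LYP-D3(BJ)/def2-SVP in the gas phase was exactly right, which counts as a hit.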